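`Fc1c(F)c(F)c([C:6]#[N+:1][S-:7])c(F)c1F.C[C:2]#[C:8]Br>>C[c:2]1[s:7][n:1][c:6](-c2c(F)c(F)c(F)c(F)c2F)[c:8]1Br`

`Fc1c(F)c(F)c([C:6]#[N+:1][S-:7])c(F)c1F.CO[C:8]#[C:2]C>>CO[c:8]1[c:6](-c2c(F)c(F)c(F)c(F)c2F)[n:1][s:7][c:2]1C`

Each of the two reactions drawn here, read from left to right, is a 1,3-dipolar cycloaddition of a nitrile sulfide to an alkyne.

One group separates the two drawings: on the alkyne carbon C8, the bromo member has a bromine atom and the methoxy member has a methoxy group, attached through its oxygen. Everything else is shared. One partner in both reactions is a nitrile sulfide, a chain of carbon, nitrogen and sulfur in which C6 and N1 are joined by a triple bond, N1 carries a positive charge and S7 a negative one. C6 bears a pentafluorophenyl ring, a benzene ring with fluorine on each of its five free carbons. The other partner is a small alkyne: its triple bond runs between C2 and C8, and C2 bears a methyl group.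

Two bonds form in each reaction. C6-C8 joins the carbon end of the nitrile sulfide to the alkyne carbon that holds the changed group, and S7-C2 joins the sulfur end to the alkyne carbon that holds the methyl group. No bond is drawn as breaking. The triple bonds C6-N1 and C8-C2 become bonds of the new ring. The changed group therefore stands directly on an atom that takes a new bond.

Each product is an isothiazole, a five-membered ring with sulfur and nitrogen side by side. On that ring, C6 keeps the pentafluorophenyl ring, C2 the methyl group, and C8 its bromine atom or its methoxy group.

The barriers are given in electronic energy, in the gas phase; one set of geometries, from B3LYP-D3(BJ)/def2-SVP, serves both levels; a gap is called only where it is larger than 1.0 kcal/mol; either member's barrier starts from the separated molecules.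

At B3LYP/def2-SVP the calculation gives 17.4 kcal/mol for the bromo member and 16.1 kcal/mol for the methoxy member: the methoxy member has the lower barrier, by 1.3 kcal/mol.

The bromo member's barrier stands at 7.6 kcal/mol and the methoxy member's at 7.5 kcal/mol at B3LYP-D3(BJ)/def2-SVP: 0.1 kcal/mol apart, and so too close to call.

The bromo member's barrier moves by -9.8 kcal/mol from B3LYP/def2-SVP to B3LYP-D3(BJ)/def2-SVP, the methoxy member's by -8.6 kcal/mol; the gap, the methoxy member's barrier less the bromo member's, goes from -1.3 kcal/mol to -0.1 kcal/mol: a move of 1.2 kcal/mol.

Over 312 counted pairs, made of 247 reactions of this class, the sizes of the moves have these medians: 7.7 kcal/mol for a barrier, 0.3 kcal/mol for a gap; for eight of ten gaps the move is 0.8 kcal/mol or less; where the gap is called at B3LYP/def2-SVP, in 111 pairs, the order holds at B3LYP-D3(BJ)/def2-SVP in 79, turns in 5 and is too close to call in 27; this pair is among those counted.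

With a further pair of the class in view, the gap at B3LYP/def2-SVP carries over to B3LYP-D3(BJ)/def2-SVP as it is, within 0.8 kcal/mol in eight cases of ten; the barriers themselves move at least twice as far: 7.7 kcal/mol in the median against 0.3 kcal/mol; how true either level is lies outside these numbers.

This pair's own move of the gap, 1.2 kcal/mol, lies beyond the 0.8 kcal/mol that covers eight cases of ten; the methoxy member has the lower barrier at B3LYP/def2-SVP; at B3LYP-D3(BJ)/def2-SVP the two are too close to call.

How often such an estimate holds was counted on some computed cases of the class; for further cases it may hold less often.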